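How much does the barrier of a step like this one depend on the method of calculation, and what do I allow for on the next one?

Begin with the groups on the reacting atoms, in the reaction as drawn: `[CH:5]#[N+:9][CH2-:3].FC(F)(F)[C:8]1=[CH:2]CCCC1>>FC(F)(F)[C@@:8]12CCCC[C@@H:2]1[CH:5]=[N:9][CH2:3]2`. The step drawn here, read from left to right, is a 1,3-dipolar cycloaddition of a nitrile ylide to an alkene. In the small molecule, C5 carries one hydrogen and a triple bond to N9. N9 bears a formal positive charge and is joined to C3, a methylene end with a formal negative charge. The alkene lies in a six-membered ring. Its carbon C8 carries the trifluoromethyl group and a ring methylene, while C2, the other carbon of the double bond, carries one hydrogen and a ring methylene. Two bonds form: C5-C2 links the two hydrogen-bearing carbons, and C3-C8 links the methylene end of the ylide to the carbon with the trifluoromethyl group. C2-C8 drops to a single bond. The product has a new five-membered ring of C2, C5, N9, C3 and C8, fused to the six-membered ring along C2-C8. In it C8 bears four carbons, C5 has a double bond to N9, and the formal charges are gone.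

Both barriers are electronic energies in the gas phase, counted from the separated molecules, on geometries from B3LYP-D3(BJ)/def2-SVP. The barrier of this step: 8.9 kcal/mol at M06-2X/def2-TZVP; 8.5 kcal/mol at ωB97M-V/def2-TZVP; the move, -0.4 kcal/mol. In its class 250 steps are computed alike, median move -0.2 kcal/mol; eight of ten are found in the span from -0.5 kcal/mol to +0.1 kcal/mol: this step lies inside that span. The class's median move is small, -0.2 kcal/mol, so it is the allowance that counts; for a next step computed alike expect the barrier at ωB97M-V/def2-TZVP within 0.3 kcal/mol of its barrier at M06-2X/def2-TZVP plus the class's median: eight of ten or more of the counted steps lay inside. Taken as it is, this step's barrier at M06-2X/def2-TZVP misses the one at ωB97M-V/def2-TZVP by 0.4 kcal/mol; once the median is added the distance is 0.2 kcal/mol (the sum: 8.7 kcal/mol): within the allowance. The 250 steps counted do not include this step.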